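What could the forecaster see? It had the two structures, the bonds that change, the level, the medium and the question. It had no computed number of any kind. The step in front of it was this one: `C[S:1]C.C1CCC([C:9](=[O:2])[O:6][OH:7])C1>>C[S:1](C)=[O:7].C1CCC([C:9]([OH:2])=[O:6])C1`.

As drawn, from left to right, this step is an oxidation of a sulfide or thiophene at sulfur by a peracid.

Partner A is `C[S:1]C`, which bears S1, and partner B is `[O:2]=[C:9]([O:6][OH:7])C1CCCC1`, which bears O2, O6, O7, H7 and C9.

What do the structures say by themselves? In partner A, S1 carries two methyl groups. In partner B, C9 bears the carbon ring, a double bond to O2 and a single bond to O6. O6 is joined to O7, and O7 carries H7. S1-O7 and H7-O2 form, while O7-H7 and O7-O6 break. C9-O2 drops to a single bond and O6-C9 rises to a double bond.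

What would someone reason from this alone? The forecaster reasoned that the sulfur would attack the outer peroxide oxygen as a strong nucleophile. It judged that the ring on C9 should neither activate the peroxide nor stand in the way. The forecaster expected contacts in the complex to be partly given up, and that this would raise the barrier somewhat. At the saddle point the oxygen-oxygen bond should be clearly stretched but unbroken. The forming sulfur-oxygen bond should still be long. The forecaster reasoned that a strong nucleophile and an exothermic process should place the transition state early.

Is there a saddle point that joins the two ends? The calculation locates one with a single imaginary frequency of 306i cm-1, and the path has a single stage.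

How long is the new bond to sulfur there? The optimised structure has S1-O7 measuring 2.12 Å at the transition state, against S1-O7 measuring 1.54 Å at the product end of the path. The blind forecast of 2.10 Å for S1-O7 at the transition state was 0.02 Å too short, which counts as a hit.

And the peroxide link? It starts from O7-O6 measuring 1.43 Å at the reactant end of the path and stands at O7-O6 measuring 1.86 Å at the transition state. The forecast of 1.85 Å for O7-O6 was 0.01 Å too short, which counts as a hit.

Where is the hydrogen at that moment? The structure gives O7-H7 measuring 1.01 Å, beside H7-O2 measuring 1.66 Å, and the path closes with H7-O2 measuring 1.02 Å at the product end of the path.

How far have the bonds come? The bond orders are of Wiberg's kind, in the IAO basis and the charges are IAO charges, at B3LYP-D3(BJ)/def2-SVP. The bond order of S1-O7 at the transition state, 0.47, is larger than that of H7-O2, 0.14. The bond order of O7-H7 at the transition state, 0.72, is larger than that of O7-O6, 0.48. S1-O7 has covered 40% of the way to its product bond order at the transition state, and O7-O6 has covered 51% of the way to its product bond order. H7-O2 has covered 16% of the way to its product bond order, and O7-H7 has covered 7% of the way to its product bond order. The four forming and breaking bonds have made 28% of their change in bond order on average. The blind forecast that the transition state would be early holds: the saddle point is early.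

In what sequence do the bonds move? Along the path O7-H7 lags behind O7-O6. Along the path H7-O2 lags behind S1-O7, and along the path H7-O2 and O7-H7 change together.

What happens to the charges? S1 carries 0.12 e on S1 at the reactant end of the path and then 0.46 e on S1 at the transition state. O6 carries -0.16 e on O6 at the reactant end of the path and then -0.36 e on O6 at the transition state.

What does it cost to reach this point? The level is ωB97M-V/def2-TZVP//B3LYP-D3(BJ)/def2-SVP in the gas phase and the energies are given in electronic energy, unless something else is named; a barrier is counted from the complex of the two partners. The orbitals of the separate partners come in here: the gap from the HOMO of partner B to the LUMO of partner A at B3LYP-D3(BJ)/def2-SVP, 9.0 eV, is larger than the gap from the HOMO of partner A to the LUMO of partner B at B3LYP-D3(BJ)/def2-SVP, 5.6 eV. The electronic distortion energy of partner B at B3LYP-D3(BJ)/def2-SVP in the gas phase, 27.2 kcal/mol, is larger than that of partner A, 0.6 kcal/mol. Against that stands an electronic interaction energy of -23.2 kcal/mol between the two distorted partners at the transition state at B3LYP-D3(BJ)/def2-SVP in the gas phase.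

How do the two ends of the path compare? For the whole step the calculation has a reaction energy of -52.2 kcal/mol in electronic energy between the minima at the two ends of the path at ωB97M-V/def2-TZVP//B3LYP-D3(BJ)/def2-SVP in the gas phase.

How high is the pass? Seen from the separated molecules, there is a barrier in electronic energy above the separated molecules at B3LYP-D3(BJ)/def2-SVP in the gas phase that comes to 4.7 kcal/mol. Seen from the complex, the climb comes out as a barrier in electronic energy above the complex of the two partners at ωB97M-V/def2-TZVP//B3LYP-D3(BJ)/def2-SVP in the gas phase that comes to 20.6 kcal/mol. The blind forecast of 13.0 kcal/mol for the barrier in electronic energy above the complex of the two partners at ωB97M-V/def2-TZVP//B3LYP-D3(BJ)/def2-SVP in the gas phase was 7.6 kcal/mol too low.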